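In `C=[C:5]([O:3]O)/[CH:8]=[C:7](\C)N>>C=[C:5]=[CH:8][C:7](C)(N)[O:3]O`, C5 carries a hydroperoxy group, attached through O3, and a methylene end, while C7 carries a methyl group and an amino group. C8, the carbon between C5 and C7, carries one hydrogen. This step is classed by the bonds that change in it: a carbon-oxygen bond forms, a carbon-oxygen bond breaks, a carbon-carbon single bond becomes a double bond and a carbon-carbon double bond becomes a single bond; the other members are steps that start from one molecule, taken from two public data sets and computed anew, that share this pattern. The class takes in which changing bonds share an atom and leaves out all else in a structure; in size the members go up to 10 non-hydrogen atoms.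

The reactant `C=[C:5](/[CH:8]=[C:7](\C)N)[O:3]O` is an open-chain diene: the methylene carbon is double-bonded to C5, C5 is single-bonded to C8, and C8 is double-bonded to C7. The oxygen beyond O3 bears a hydrogen. In this step the C5-O3 bond breaks and the C7-O3 bond forms, on the carbon that holds the amino group. The C7-C8 bond drops to a single bond, and the C5-C8 bond rises to a double bond. At the saddle point the reacting atoms O3, C5, C8 and C7 form a ring of four atoms. The product `C=[C:5]=[CH:8][C:7](C)(N)[O:3]O` is an allene: C5 now stands between two double bonds, one to the methylene carbon and one to C8, and C7 is a saturated carbon bearing the hydroperoxy group, the amino group, the methyl group and C8.

The two barriers are taken from the minimum at the reactant end of the path; one level serves throughout, B3LYP-D3(BJ)/def2-SVP in the gas phase, for geometries and harmonic frequencies too; in this class one molecule passes through the saddle point. The energy that vibrations keep at absolute zero, the zero-point energy, differs between starting point and saddle point: that difference is added to the electronic barrier. This step's barrier goes from 54.0 kcal/mol in electronic energy to 51.9 kcal/mol with zero-point energy: by -2.1 kcal/mol. -2.5 kcal/mol is the median correction over 284 of the class's steps, and -3.2 kcal/mol to -1.6 kcal/mol holds four in five of them; the step told here lies inside that range. The rule to carry over: electronic barrier less 2.5 kcal/mol gives the barrier with zero-point energy, within 0.9 kcal/mol for at least four in five counted steps. Checked on this step itself: 51.5 kcal/mol from the rule, 51.9 kcal/mol from the calculation, a distance of 0.4 kcal/mol, inside the margin.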